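How high is the barrier of this step, and what exactly does that number stand for?

Begin with what sits on the reacting atoms in `FC(F)(F)/[C:6](=[CH:8]\COC[CH:3]=[CH2:2])[CH:5]=[CH2:4]>>FC(F)(F)[C:6]1=[CH:5][CH2:4][CH2:2][C@H:3]2COC[C@H:8]21`. C6 carries the trifluoromethyl group and is bonded to both C5 and C8. C5 is doubly bonded to the terminal carbon C4. C8 carries a methylene, and from it an ether oxygen and a second methylene run to C3, which is doubly bonded to the terminal carbon C2. Two bonds form, C8-C3 and C4-C2. C6-C5 rises to a double bond, while C8-C6, C5-C4 and C3-C2 each drop to a single bond. The product as drawn has a six-membered ring fused to a five-membered ring that holds the oxygen.

The step drawn here, read from left to right, is an intramolecular Diels-Alder reaction. The transition state here has a cis ring fusion.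

Now picture the step with no calculation at hand. From the structures one would expect little help from polarization, with the trifluoromethyl group making the diene electron-poor and a plain alkene as its partner. The forecaster reasoned that the length of the tether, preorganization and entropy would help. The forecaster reasoned that trading pi bonds for sigma bonds should be strongly downhill. It expected a penalty from the cis-fused rings and from eclipsing in the new five-membered ring.

Now we need a convention for the numbers: unless the sentence names something else, read every energy as electronic energy at ωB97M-V/def2-TZVP on geometries from B3LYP-D3(BJ)/def2-SVP in the gas phase and every barrier as measured from the reactant at its lowest located minimum. In the calculation, the step has a barrier that comes to 23.0 kcal/mol in electronic energy above the reactant at its lowest located minimum at ωB97M-V/def2-TZVP//B3LYP-D3(BJ)/def2-SVP in the gas phase. As to the height, the blind forecast of 26.0 kcal/mol for the barrier in electronic energy above the reactant at its lowest located minimum at ωB97M-V/def2-TZVP//B3LYP-D3(BJ)/def2-SVP in the gas phase proved 3.0 kcal/mol too high.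

You will meet several numbers for this one saddle point, and each is correct for its own setting. The level of theory comes up next. With the saddle point and the minima on both sides kept as optimised at B3LYP-D3(BJ)/def2-SVP, the barrier in electronic energy above the reactant at its lowest located minimum in the gas phase comes to 17.7 kcal/mol at B3LYP-D3(BJ)/def2-SVP, 22.8 kcal/mol at M06-2X/def2-TZVP, 23.7 kcal/mol at ωB97X-D/def2-TZVP and 23.0 kcal/mol at ωB97M-V/def2-TZVP.

Take the level of the geometries as the reference. From B3LYP-D3(BJ)/def2-SVP to M06-2X/def2-TZVP//B3LYP-D3(BJ)/def2-SVP the barrier, counted from the reactant at its lowest located minimum, rises by 5.1 kcal/mol; both barriers are in electronic energy in the gas phase. Likewise, from B3LYP-D3(BJ)/def2-SVP to ωB97X-D/def2-TZVP//B3LYP-D3(BJ)/def2-SVP the barrier, counted from the reactant at its lowest located minimum, rises by 6.0 kcal/mol; both barriers are in electronic energy in the gas phase.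

The last variation is the medium, taken through two solvents with two continuum models each. The barrier, counted from the reactant at its lowest located minimum, moves by 0.3 kcal/mol on the way from the gas phase into a conductor-like polarizable continuum model of acetonitrile, at B3LYP-D3(BJ)/def2-SVP, in electronic energy: the two values count as about the same. The barrier, counted from the reactant at its lowest located minimum, moves by 0.3 kcal/mol on the way from the gas phase into the SMD (solvation model based on density) continuum model of acetonitrile, at B3LYP-D3(BJ)/def2-SVP, in electronic energy: the two values count as about the same. Then comes the other solvent. The barrier, counted from the reactant at its lowest located minimum, moves by 0.1 kcal/mol on the way from the gas phase into a conductor-like polarizable continuum model of toluene, at B3LYP-D3(BJ)/def2-SVP, in electronic energy: the two values count as about the same. The barrier, counted from the reactant at its lowest located minimum, moves by 0.0 kcal/mol on the way from the gas phase into the SMD (solvation model based on density) continuum model of toluene, at B3LYP-D3(BJ)/def2-SVP, in electronic energy: the two values count as about the same.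

That leaves the question of where the step leads. The path ends with a -48.0 kcal/mol reaction energy in electronic energy between the minima at the two ends of the path at ωB97M-V/def2-TZVP//B3LYP-D3(BJ)/def2-SVP in the gas phase. The step reaches a -45.2 kcal/mol reaction energy in electronic energy between the minima at the two ends of the path at B3LYP-D3(BJ)/def2-SVP in the gas phase. The reaction shows a -46.7 kcal/mol reaction energy in electronic energy between the reactant and the product, each at its lowest located minimum at ωB97M-V/def2-TZVP//B3LYP-D3(BJ)/def2-SVP in the gas phase. The blind forecast of -38.0 kcal/mol for the reaction energy in electronic energy between the reactant and the product, each at its lowest located minimum at ωB97M-V/def2-TZVP//B3LYP-D3(BJ)/def2-SVP in the gas phase proved 8.7 kcal/mol too high.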